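In the diene `C/[CH:2]=[CH:8]/[CH:5]=[CH:3]/OC(C)=O` the ester oxygen sits on C3 and a methyl group sits on C2, the two ends of the chain C3, C5, C8, C2. In the alkene `[CH2:7]=[CH:1]C(N)=O` the amide group sits on C1, while C7 is an unsubstituted methylene end. As drawn in `CC(=O)O/[CH:3]=[CH:5]/[CH:8]=[CH:2]/C.NC(=O)[CH:1]=[CH2:7]>>CC(=O)O[C@H:3]1[CH:5]=[CH:8][C@@H:2](C)[C@H:1](C(N)=O)[CH2:7]1`, C2-C1 forms and C3-C7 forms, so a ring of six carbon atoms closes. C8-C5 rises to a double bond. C2-C8 drops to a single bond, C5-C3 drops to a single bond, and C1-C7 drops to a single bond. The methyl group and the amide group end up on neighbouring ring carbons. The approach is exo, and the amide carbonyl is s-cis to the reacting C1-C7 double bond.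

From the structures one would expect a strongly negative reaction energy, and the forecaster reasoned that two pi bonds are traded for two sigma bonds. The forecaster thought that this release should be tempered somewhat by the loss of conjugation of the amide carbonyl with its alkene and of the ester oxygen with the diene. For the barrier, the forecaster judged the polarity pairing to be the less favourable one, and it reasoned that the oxygen-bearing end of the diene would rather meet the amide-bearing carbon. The forecaster argued that the methyl group on C2 should compensate in part, but that methyl and amide on adjacent forming atoms should add some cost. The exo approach was expected to add a further penalty to the barrier.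

An energy needs its convention: what follows is electronic energy at ωB97M-V/def2-TZVP on geometries from B3LYP-D3(BJ)/def2-SVP in the gas phase wherever nothing else is named, with each barrier counted from the separated molecules. For the saddle point the calculation finds a barrier in electronic energy above the separated molecules at ωB97M-V/def2-TZVP//B3LYP-D3(BJ)/def2-SVP in the gas phase that comes to 18.3 kcal/mol. On the height of the climb, the blind forecast of 21.0 kcal/mol for the barrier in electronic energy above the separated molecules at ωB97M-V/def2-TZVP//B3LYP-D3(BJ)/def2-SVP in the gas phase came out 2.7 kcal/mol too high. The product side is described by a -46.7 kcal/mol reaction energy in electronic energy between the separate, relaxed molecules of the two sides at ωB97M-V/def2-TZVP//B3LYP-D3(BJ)/def2-SVP in the gas phase. The blind forecast of -35.0 kcal/mol for the reaction energy in electronic energy between the separate, relaxed molecules of the two sides at ωB97M-V/def2-TZVP//B3LYP-D3(BJ)/def2-SVP in the gas phase came out 11.7 kcal/mol too high.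

The starting point of the count can be moved. The two partners form a complex, and from that zero the same saddle point has a barrier in electronic energy above the complex of the two partners at ωB97M-V/def2-TZVP//B3LYP-D3(BJ)/def2-SVP in the gas phase that comes to 17.8 kcal/mol. At the level of the geometries, counted from the complex of the two partners the barrier in electronic energy at B3LYP-D3(BJ)/def2-SVP in the gas phase is 2.1 kcal/mol higher than counted from the separated molecules. Keep basis-set superposition in mind: with a double-zeta basis, partners that sit close use each other's basis functions, so the complex and the saddle point both come out a few kcal/mol too low relative to the separated molecules.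

The level can be varied as well: with the saddle point and the minima on both sides kept as optimised at B3LYP-D3(BJ)/def2-SVP, the barrier in electronic energy above the separated molecules in the gas phase comes to 11.2 kcal/mol at B3LYP-D3(BJ)/def2-SVP, 17.8 kcal/mol at ωB97X-D/6-311+G(d,p), 15.1 kcal/mol at ωB97X-D/def2-SVP, 19.5 kcal/mol at ωB97X-D/def2-TZVP and 18.3 kcal/mol at ωB97M-V/def2-TZVP. As shifts, set against B3LYP-D3(BJ)/def2-SVP, ωB97X-D/def2-SVP//B3LYP-D3(BJ)/def2-SVP raises the barrier, counted from the separated molecules, by 3.9 kcal/mol, both in electronic energy in the gas phase. With another basis, set against B3LYP-D3(BJ)/def2-SVP, ωB97X-D/6-311+G(d,p)//B3LYP-D3(BJ)/def2-SVP raises the barrier, counted from the separated molecules, by 6.6 kcal/mol, both in electronic energy in the gas phase. Further, set against B3LYP-D3(BJ)/def2-SVP, ωB97X-D/def2-TZVP//B3LYP-D3(BJ)/def2-SVP raises the barrier, counted from the separated molecules, by 8.3 kcal/mol, both in electronic energy in the gas phase.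

The medium comes next. For toluene, going from the gas phase to a conductor-like polarizable continuum model of toluene at B3LYP-D3(BJ)/def2-SVP, in electronic energy, raises the barrier, counted from the separated molecules, by 1.3 kcal/mol, and going from the gas phase to the SMD (solvation model based on density) continuum model of toluene at B3LYP-D3(BJ)/def2-SVP, in electronic energy, raises the barrier, counted from the separated molecules, by 1.6 kcal/mol. For acetonitrile, going from the gas phase to a conductor-like polarizable continuum model of acetonitrile at B3LYP-D3(BJ)/def2-SVP, in electronic energy, raises the barrier, counted from the separated molecules, by 2.5 kcal/mol, and going from the gas phase to the SMD (solvation model based on density) continuum model of acetonitrile at B3LYP-D3(BJ)/def2-SVP, in electronic energy, raises the barrier, counted from the separated molecules, by 2.3 kcal/mol.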